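In `C1C[C:6](=[CH2:7])[C:1]1=[CH2:3].c1coc(C[CH:4]=[O:9])n1>>c1coc(C[C@H:4]2[CH2:3][C:1]3=[C:6](CC3)[CH2:7][O:9]2)n1`, the bonds to be made are C3-C4 and C7-O9. C4-O9 drops to a single bond, C3-C1 drops to a single bond, C6-C7 drops to a single bond, and C1-C6 rises to a double bond. C1 and C6 are neighbours in a four-membered ring, and each carries a methylene end, C3 on C1 and C7 on C6. The aldehyde carbon C4 is joined through a methylene group to a five-membered ring of carbon, nitrogen and oxygen atoms, and that ring stays as drawn. The atoms C4, C3, C1, C6, C7 and O9 make up the new six-membered ring of the product.

As drawn, from left to right, this step is a hetero-Diels-Alder reaction of a diene with a heterodienophile.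

The saddle point and the minima on both sides were optimised at B3LYP-D3(BJ)/def2-SVP. At that saddle point the reacting atoms form a ring of six atoms, and the transition state is endo. Every other level in this text is a single point on those same structures.

How high is the barrier at the level of the geometry, and what is the reaction energy there? Unless the sentence names something else, read every energy as electronic energy at B3LYP-D3(BJ)/def2-SVP in the gas phase and every barrier as measured from the separated molecules. The calculation finds a 15.8 kcal/mol barrier at B3LYP-D3(BJ)/def2-SVP in the gas phase, in electronic energy, above the separated molecules for this step. On the side of the product there is a reaction energy of -24.3 kcal/mol at B3LYP-D3(BJ)/def2-SVP in the gas phase, in electronic energy, between the separate, relaxed molecules of the two sides.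

What do the same structures give with a different functional? Two basis sets come up here, and each faces the same questions: how high is the barrier, what is the reaction energy, and what is the shift? The first single point yields a 17.8 kcal/mol barrier at M06-2X/6-31G(d)//B3LYP-D3(BJ)/def2-SVP in the gas phase, in electronic energy, above the separated molecules. Beside it stands a reaction energy of -31.5 kcal/mol at M06-2X/6-31G(d)//B3LYP-D3(BJ)/def2-SVP in the gas phase, in electronic energy, between the separate, relaxed molecules of the two sides. As for the shift, with B3LYP-D3(BJ)/def2-SVP as the reference, M06-2X/6-31G(d)//B3LYP-D3(BJ)/def2-SVP gives a barrier, counted from the separated molecules, that is 2.0 kcal/mol higher, in electronic energy in the gas phase.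

And with the second basis set for that functional? Here the saddle point comes out with a 19.9 kcal/mol barrier at M06-2X/6-311+G(d,p)//B3LYP-D3(BJ)/def2-SVP in the gas phase, in electronic energy, above the separated molecules. For the whole step the single points give a reaction energy of -26.7 kcal/mol at M06-2X/6-311+G(d,p)//B3LYP-D3(BJ)/def2-SVP in the gas phase, in electronic energy, between the separate, relaxed molecules of the two sides. Set against the geometry's own level, with B3LYP-D3(BJ)/def2-SVP as the reference, M06-2X/6-311+G(d,p)//B3LYP-D3(BJ)/def2-SVP gives a barrier, counted from the separated molecules, that is 4.1 kcal/mol higher, in electronic energy in the gas phase.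

What remains is a third functional, again with two basis sets, and the same questions apply to it. Its first single point yields a 13.4 kcal/mol barrier at PBE0-D3(BJ)/def2-SVP//B3LYP-D3(BJ)/def2-SVP in the gas phase, in electronic energy, above the separated molecules. The two sides of the reaction stand apart by a reaction energy of -33.4 kcal/mol at PBE0-D3(BJ)/def2-SVP//B3LYP-D3(BJ)/def2-SVP in the gas phase, in electronic energy, between the separate, relaxed molecules of the two sides. For the shift, with B3LYP-D3(BJ)/def2-SVP as the reference, PBE0-D3(BJ)/def2-SVP//B3LYP-D3(BJ)/def2-SVP gives a barrier, counted from the separated molecules, that is 2.4 kcal/mol lower, in electronic energy in the gas phase.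

How does the last basis set answer them? The saddle point now carries a 16.4 kcal/mol barrier at PBE0-D3(BJ)/def2-TZVP//B3LYP-D3(BJ)/def2-SVP in the gas phase, in electronic energy, above the separated molecules. The step as a whole has a reaction energy of -28.2 kcal/mol at PBE0-D3(BJ)/def2-TZVP//B3LYP-D3(BJ)/def2-SVP in the gas phase, in electronic energy, between the separate, relaxed molecules of the two sides. For this final shift, with B3LYP-D3(BJ)/def2-SVP as the reference, PBE0-D3(BJ)/def2-TZVP//B3LYP-D3(BJ)/def2-SVP moves the barrier, counted from the separated molecules, by no more than 0.6 kcal/mol, in electronic energy in the gas phase: the two values count as about the same.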